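Looking only at the drawing, how high is the barrier for `C/[N+:9]([CH2-:3])=[CH:6]\c1ccc(F)cc1.C[CH:7]=[CH2:8]>>C[N:9]1[CH2:3][C@H:7](C)[CH2:8][C@@H:6]1c1ccc(F)cc1`, and what does the transition state look like?

The forecaster thought straight away of the two carbon ends around N9, and it reasoned that the unsubstituted C3 carried the more localized negative charge. It judged C3 to be the more reactive end. It judged the benzylic C6 to be softer and less reactive through conjugation with the fluorophenyl ring.

Now read the drawing with those two ends in mind. On the alkene, C8 is the terminal carbon and C7 carries the methyl group. Two new bonds form, C6-C8 and C3-C7, and they close a five-membered ring that holds N9. As drawn, from left to right, this step is a 1,3-dipolar cycloaddition of an azomethine ylide to an alkene. Partner A is `[CH2-:3]/[N+:9](C)=[CH:6]/c1ccc(F)cc1`, which bears C3, C6 and N9, and partner B is `[CH2:8]=[CH:7]C`, which bears C7 and C8.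

The forecaster saw two opposing tendencies in this pairing. It reasoned that the reactive C3 should make the short bond, but that the methyl group on C7 should stretch it. It therefore expected C6-C8 to be slightly the shorter of the two at the transition state.

For the height of the climb, the forecaster judged propene to be electronically unactivated, so it expected only a moderate orbital gap. It reasoned that bringing two molecules together should add an entropy penalty to the free-energy barrier. The forecaster concluded that a strongly exothermic closure with long forming bonds should place the transition state early on the path.

Now to the calculation: the level is B3LYP-D3(BJ)/def2-TZVP//B3LYP-D3(BJ)/def2-SVP in the gas phase, the energies are given in free energy (low modes after Grimme, 1 M) and a barrier is counted from the separated molecules, unless something else is named. The climb comes out as a barrier of 14.0 kcal/mol at B3LYP-D3(BJ)/def2-TZVP//B3LYP-D3(BJ)/def2-SVP in the gas phase, in free energy (low modes after Grimme, 1 M), above the separated molecules. The blind forecast of 25.0 kcal/mol for the barrier in free energy (low modes after Grimme, 1 M) above the separated molecules at B3LYP-D3(BJ)/def2-TZVP//B3LYP-D3(BJ)/def2-SVP in the gas phase was 11.0 kcal/mol too high. The ring closure then comes with a -43.4 kcal/mol reaction energy at B3LYP-D3(BJ)/def2-TZVP//B3LYP-D3(BJ)/def2-SVP in the gas phase, in free energy (low modes after Grimme, 1 M), between the separate, relaxed molecules of the two sides.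

What does the transition state cost each molecule? The calculation puts the price at 6.4 kcal/mol of electronic energy to distort partner A into its transition-state shape at B3LYP-D3(BJ)/def2-SVP in the gas phase. Next comes 4.8 kcal/mol of electronic energy to distort partner B into its transition-state shape at B3LYP-D3(BJ)/def2-SVP in the gas phase. Against these two costs stands an electronic interaction energy of -12.9 kcal/mol between the two distorted partners at the transition state at B3LYP-D3(BJ)/def2-SVP in the gas phase.

Now the geometry. The optimised structure has C6-C8 measuring 2.48 Å at the transition state. The forecast of 2.22 Å for C6-C8 was 0.26 Å too short. The second forming bond shows C3-C7 measuring 2.40 Å. The forecast of 2.30 Å for C3-C7 was 0.10 Å too short, which counts as a hit. Set side by side, C6-C8 at the transition state, 2.48 Å, is longer than C3-C7, 2.40 Å. The forecast that C6-C8 would be slightly the shorter of the two does not hold. The path ends with C6-C8 measuring 1.54 Å at the product end of the path and C3-C7 measuring 1.57 Å.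

The next question is how the electrons shift, and for this charges are IAO charges and bond orders are Wiberg bond orders in the IAO basis, at B3LYP-D3(BJ)/def2-SVP. Between the partners, partner A has given up 0.11 e of charge at the transition state, and partner B has taken up 0.11 e of charge at the transition state. The new bonds stand at a bond order of 0.24 for C6-C8 at the transition state and a bond order of 0.27 for C3-C7. The alkene bond keeps a bond order of 1.66 for C8-C7, and the two bonds at N9 have a bond order of 1.27 for C6-N9 and a bond order of 1.32 for C3-N9.

C6-C8 has made 23% of its change in bond order, and C3-C7 has made 26% of its change in bond order. The two forming bonds have made 25% of their change in bond order on average. C3-C7 and C6-C8 are about equally far along at the transition state, with a synchronicity of 0.93 at the transition state. The path has a single stage. As for where the transition state lies along that path, the blind forecast that the transition state would be early holds: the saddle point is early. For steps of this kind the more reliable ωB97M-V/def2-TZVP puts the reaction energy about 14 kcal/mol lower than B3LYP-D3(BJ)/def2-TZVP does, which would make it about -57 kcal/mol in free energy for this step.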